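`C[C:1](C)=[CH2:9].C=[C:4]1N(C)[C:3]1=O`

Question: what does one extra methyl group on C1 of the alkene do to the insertion of that alkene into the ring of `C=C1C(=O)N1C`, and what changes at the transition state?

The single change is the group on C1. In `C=C(C)C` that carbon carries a second methyl group, in `C=CC` a hydrogen stands in its place. The other partner is identical in the two reactions. Written out for the methyl member, the step is `C[C:1](C)=[CH2:9].C=[C:4]1N(C)[C:3]1=O>>C=[C:4]1N(C)[C:3](=O)[CH2:9][C:1]1(C)C`. C1 is itself a reacting atom. The bond C1-C4 forms there, and the neighbouring methylene carbon C9 is the atom at which C9-C3 forms. The ring bond C3-C4 breaks, which turns the three-membered ring into a five-membered one. The reacting atoms form a ring of four atoms at the transition state in each member. Three things are open. How high is each barrier? How does the bond at the changed carbon respond? How does the bond at the unchanged end respond?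

On the energies, what follows is electronic energy at ωB97M-V/def2-TZVP on geometries from B3LYP-D3(BJ)/def2-SVP in the gas phase wherever nothing else is named, with each barrier counted from the complex of the two partners. For the barrier, the computed result is that going from the hydrogen member to the methyl member lowers the barrier in electronic energy above the complex of the two partners at ωB97M-V/def2-TZVP//B3LYP-D3(BJ)/def2-SVP in the gas phase by 2.2 kcal/mol, from 43.7 kcal/mol to 41.5 kcal/mol.

The group sits on C1, and the bond to ask about next is C1-C4. In the optimised structures, C1-C4 at the transition state of the hydrogen member, 2.46 Å, is shorter than that bond at the transition state of the methyl member, 2.57 Å. At the other end of the alkene, C9-C3 at the transition state of the hydrogen member, 1.75 Å, is longer than that bond at the transition state of the methyl member, 1.68 Å.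

How far has each bond come? For this question, bond orders are Wiberg bond orders in the IAO basis, at B3LYP-D3(BJ)/def2-SVP. In terms of progress, the share of its change in bond order that C9-C3 has made at the transition state of the hydrogen member, 61%, is smaller than that at the transition state of the methyl member, 70%. Within the methyl member, at the transition state of the methyl member, C1-C4 is less advanced than C9-C3, and at the transition state of the methyl member, C9-C3 is further along than C3-C4. Within the hydrogen member, C9-C3 is further along than C1-C4 at the transition state of the hydrogen member, and C9-C3 is further along than C3-C4 at the transition state of the hydrogen member. For the remaining quantities, the two members are about the same in the C3-C4 distance, the share of its change in bond order that C1-C4 has made and the share of its change in bond order that C3-C4 has made, all at the transition state. As to the place on the path, the transition state is early in both members.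

Where does the step end? At the product side, the reaction energy in electronic energy between the minima at the two ends of the path at ωB97M-V/def2-TZVP//B3LYP-D3(BJ)/def2-SVP in the gas phase for the hydrogen member, -83.0 kcal/mol, is lower than that for the methyl member, -80.8 kcal/mol.

Which C1-C4 distance at the transition state goes with which barrier? In this pair the lower barrier in electronic energy above the complex of the two partners at ωB97M-V/def2-TZVP//B3LYP-D3(BJ)/def2-SVP in the gas phase goes with the longer C1-C4 distance at the transition state.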